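The ring of atoms in which the bonds change at the saddle point has six members, and the step as drawn names them: `C=C/C=C/[c:4]1o[cH:6][cH:5][cH:7]1.O=C1C=CC(=O)[CH:2]=[C:9]1Br>>C=C/C=C/[C@:4]12O[C@H:6]([CH:5]=[CH:7]1)[C@@:9]1(Br)C(=O)C=CC(=O)[C@@H:2]21`. The step drawn here, read from left to right, is a Diels-Alder reaction.

Which atoms are they? On one side stand C4, C7, C5 and C6 of the five-membered ring of `C=C/C=C/[c:4]1[cH:7][cH:5][cH:6]o1`, where C4 bears the open chain with its two double bonds, and C4 and C6 are each joined to the ring oxygen. On the other side stand C2 and C9 of `O=C1C=CC(=O)[C:9](Br)=[CH:2]1`, where C9 bears the bromine and C2 bears a hydrogen.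

Which bonds change? Two bonds form, C4-C2 and C6-C9. C4-C7, C5-C6 and C2-C9 each drop to a single bond, and C7-C5 rises to a double bond. The saddle point is exo.

Where does the geometry come from? The saddle point and the minima on both sides were optimised at B3LYP-D3(BJ)/def2-SVP, and every other level here is a single point on those geometries.

How far does the barrier differ from level to level? Unless something else is named, an energy here is an electronic energy at B3LYP-D3(BJ)/def2-SVP in the gas phase and a barrier is counted from the separated molecules. For a change of basis set alone, going from B3LYP-D3(BJ)/def2-SVP to B3LYP-D3(BJ)/6-31G(d)//B3LYP-D3(BJ)/def2-SVP, in electronic energy in the gas phase, lowers the barrier, counted from the separated molecules, by 1.1 kcal/mol. For a change of functional on the same basis set, going from B3LYP-D3(BJ)/def2-SVP to PBE0-D3(BJ)/def2-SVP//B3LYP-D3(BJ)/def2-SVP, in electronic energy in the gas phase, lowers the barrier, counted from the separated molecules, by 3.1 kcal/mol. With functional and basis set both changed, going from B3LYP-D3(BJ)/def2-SVP to M06-2X/def2-TZVP//B3LYP-D3(BJ)/def2-SVP, in electronic energy in the gas phase, raises the barrier, counted from the separated molecules, by 6.3 kcal/mol. In the last single point, again with both changed, going from B3LYP-D3(BJ)/def2-SVP to ωB97M-V/def2-TZVP//B3LYP-D3(BJ)/def2-SVP, in electronic energy in the gas phase, raises the barrier, counted from the separated molecules, by 4.4 kcal/mol.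

What, then, is the barrier at each of these levels? The geometry's own level comes first, and the calculation gives it a 13.1 kcal/mol barrier at B3LYP-D3(BJ)/def2-SVP in the gas phase, in electronic energy, above the separated molecules. The single point with the changed basis set has a 12.0 kcal/mol barrier at B3LYP-D3(BJ)/6-31G(d)//B3LYP-D3(BJ)/def2-SVP in the gas phase, in electronic energy, above the separated molecules. The one with the changed functional has a 10.0 kcal/mol barrier at PBE0-D3(BJ)/def2-SVP//B3LYP-D3(BJ)/def2-SVP in the gas phase, in electronic energy, above the separated molecules. The next single point brings a 19.4 kcal/mol barrier at M06-2X/def2-TZVP//B3LYP-D3(BJ)/def2-SVP in the gas phase, in electronic energy, above the separated molecules. The last one brings a 17.5 kcal/mol barrier at ωB97M-V/def2-TZVP//B3LYP-D3(BJ)/def2-SVP in the gas phase, in electronic energy, above the separated molecules.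

What separates the two sides of the step at the same five levels? The geometry's own level has a reaction energy of -0.2 kcal/mol at B3LYP-D3(BJ)/def2-SVP in the gas phase, in electronic energy, between the separate, relaxed molecules of the two sides. The changed basis set brings a reaction energy of -1.6 kcal/mol at B3LYP-D3(BJ)/6-31G(d)//B3LYP-D3(BJ)/def2-SVP in the gas phase, in electronic energy, between the separate, relaxed molecules of the two sides. The changed functional brings a reaction energy of -8.8 kcal/mol at PBE0-D3(BJ)/def2-SVP//B3LYP-D3(BJ)/def2-SVP in the gas phase, in electronic energy, between the separate, relaxed molecules of the two sides. Next stands a reaction energy of -1.3 kcal/mol at M06-2X/def2-TZVP//B3LYP-D3(BJ)/def2-SVP in the gas phase, in electronic energy, between the separate, relaxed molecules of the two sides. The last single point has a reaction energy of -8.1 kcal/mol at ωB97M-V/def2-TZVP//B3LYP-D3(BJ)/def2-SVP in the gas phase, in electronic energy, between the separate, relaxed molecules of the two sides.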